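`C[N+:5]([B-:1](F)(F)[CH2:4][C:8](c1cccnc1)=[CH2:2])=[CH2:6]`

The ring in which the bonds change runs through six atoms, B1, C4, C8, C2, C6 and N5, in the step `C[N+:5]([B-:1](F)(F)[CH2:4][C:8](c1cccnc1)=[CH2:2])=[CH2:6]>>C[N:5]([B:1](F)F)[CH2:6][CH2:2][C:8](c1cccnc1)=[CH2:4]`. The step drawn here, read from left to right, is a transfer of the allyl group from boron to the imine carbon within the adduct of an allylborane with an imine, over a ring of six, giving an aminoborane.

What does the drawing ask of these atoms? In the reactant, B1 carries two fluorines and a formal negative charge, and N5, which bears a methyl group, carries a formal positive charge. C6 is a methylene end, double-bonded to N5. C2 is the methylene end of the alkene on C8, and C8 also bears the pyridine ring. The new bond C2-C6 forms and C4-B1 breaks. In the same step, C8-C4 rises to a double bond, C2-C8 drops to a single bond and N5-C6 drops to a single bond.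

How high is the saddle point of this change? One convention comes before the answer: what follows is electronic energy at ωB97M-V/def2-TZVP on geometries from B3LYP-D3(BJ)/def2-SVP in the gas phase, with each barrier counted from the reactant at its lowest located minimum, wherever nothing else is named. The calculation finds an 8.4 kcal/mol barrier at ωB97M-V/def2-TZVP//B3LYP-D3(BJ)/def2-SVP in the gas phase, in electronic energy, above the reactant at its lowest located minimum.

Does that number stay in place when the kind of energy changes? With zero-point energy, the step has an 8.7 kcal/mol barrier at ωB97M-V/def2-TZVP//B3LYP-D3(BJ)/def2-SVP in the gas phase, in electronic energy with zero-point energy, above the reactant at its lowest located minimum. Enthalpy comes next, with a 7.9 kcal/mol barrier at ωB97M-V/def2-TZVP//B3LYP-D3(BJ)/def2-SVP in the gas phase, in enthalpy, above the reactant at its lowest located minimum. The free energy of activation is the difference in Gibbs free energy between the saddle point and the reactant, the quantity that enters the rate of a step. For this step, the free energy comes out as a 10.1 kcal/mol barrier at ωB97M-V/def2-TZVP//B3LYP-D3(BJ)/def2-SVP in the gas phase, in free energy (harmonic, 1 atm), above the reactant at its lowest located minimum. With the low modes treated after Grimme, the step shows a 9.6 kcal/mol barrier at ωB97M-V/def2-TZVP//B3LYP-D3(BJ)/def2-SVP in the gas phase, in free energy (low modes after Grimme, 1 atm), above the reactant at its lowest located minimum. A change of standard state brings a 10.1 kcal/mol barrier at ωB97M-V/def2-TZVP//B3LYP-D3(BJ)/def2-SVP in the gas phase, in free energy (harmonic, 1 M), above the reactant at its lowest located minimum. Both treatments at once bring a 9.6 kcal/mol barrier at ωB97M-V/def2-TZVP//B3LYP-D3(BJ)/def2-SVP in the gas phase, in free energy (low modes after Grimme, 1 M), above the reactant at its lowest located minimum.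

And what happens to the number when the level of theory changes? Keeping the structures of the saddle point and of the minima on both sides as B3LYP-D3(BJ)/def2-SVP gave them, the barrier in electronic energy above the reactant at its lowest located minimum in the gas phase is 4.2 kcal/mol at B3LYP-D3(BJ)/def2-SVP, 3.5 kcal/mol at B3LYP-D3(BJ)/6-31G(d), 7.7 kcal/mol at M06-2X/6-311+G(d,p), 3.0 kcal/mol at PBE0-D3(BJ)/def2-TZVP and 8.4 kcal/mol at ωB97M-V/def2-TZVP. Set against the level of the geometry, in electronic energy in the gas phase, the change from B3LYP-D3(BJ)/def2-SVP to B3LYP-D3(BJ)/6-31G(d)//B3LYP-D3(BJ)/def2-SVP moves the barrier, counted from the reactant at its lowest located minimum, by 0.7 kcal/mol: the two values count as about the same. Likewise, in electronic energy in the gas phase, the change from B3LYP-D3(BJ)/def2-SVP to M06-2X/6-311+G(d,p)//B3LYP-D3(BJ)/def2-SVP raises the barrier, counted from the reactant at its lowest located minimum, by 3.5 kcal/mol. In the same way, in electronic energy in the gas phase, the change from B3LYP-D3(BJ)/def2-SVP to PBE0-D3(BJ)/def2-TZVP//B3LYP-D3(BJ)/def2-SVP lowers the barrier, counted from the reactant at its lowest located minimum, by 1.2 kcal/mol.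

Where does the step lead? The step has a reaction energy of -23.2 kcal/mol at B3LYP-D3(BJ)/def2-SVP in the gas phase, in electronic energy, between the minima at the two ends of the path. The path shows a reaction energy of -24.7 kcal/mol at ωB97M-V/def2-TZVP//B3LYP-D3(BJ)/def2-SVP in the gas phase, in electronic energy, between the minima at the two ends of the path.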